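`c1c[cH:7][n:4][n:2][cH:9]1.CC(C)(C1CC1)[C:3]#[CH:8]`

C3, the inner alkyne carbon, carries a quaternary carbon, and that carbon bears two methyl groups and a cyclopropyl ring. C8, the outer alkyne carbon, carries hydrogen. On the other molecule, C7 and C9 each carry hydrogen and each stands next to a ring nitrogen: C7 is joined to N4, C9 to N2, and N2 is joined to N4. Partner A is `c1c[cH:7][n:4][n:2][cH:9]1`, which bears N2, N4, C7 and C9, and partner B is `[CH:8]#[C:3]C(C)(C)C1CC1`, which bears C3 and C8. The step as drawn is `c1c[cH:7][n:4][n:2][cH:9]1.CC(C)(C1CC1)[C:3]#[CH:8]>>CC(C)(C1CC1)[c:3]1[cH:7]cc[cH:9][cH:8]1.[N:2]#[N:4]`. The step drawn here, read from left to right, is a Diels-Alder reaction of a triazine or pyridazine with an alkyne in which dinitrogen leaves in the same kinetic step. From the saddle point the path followed at this level leads down to the aromatic ring and dinitrogen and passes the bicyclic adduct's geometry without stopping at a minimum.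

Which bonds have to change? Two bonds form, C9-C8 and C7-C3, and two break, C9-N2 and N4-C7, and N2 and N4 leave as dinitrogen. Then the open questions: does the alkyne end with the quaternary carbon beside it bond at the same distance as the end with hydrogen, and how far have the ring bonds stretched at the saddle point?

How long are these four bonds there? The optimised structure has lengths of 2.07 Å for C9-C8 and 2.26 Å for C7-C3 and 1.39 Å for C9-N2 and 1.38 Å for N4-C7 at the transition state. The path opens with C9-N2 at 1.33 Å at the reactant end of the path and N4-C7 at 1.33 Å. It ends with C9-C8 at 1.40 Å at the product end of the path and C7-C3 at 1.41 Å.

How far has each bond come in its bonding? Charges are IAO charges and bond orders are Wiberg bond orders in the IAO basis, at B3LYP-D3(BJ)/def2-SVP. C9-C8 has covered 29% of the way to its product bond order at the transition state, and C7-C3 has covered 24% of the way to its product bond order. C9-N2 has covered 18% of the way to its product bond order, and N4-C7 has covered 16% of the way to its product bond order. The four forming and breaking bonds have made 22% of their change in bond order on average, and this is an early transition state.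

Which of the ring bonds moves relative to the new ones along the path? Along the path C9-N2 lags behind C9-C8, and along the path C7-C3 changes before N4-C7. Along the path C9-N2 and N4-C7 change together. The path runs in two stages through a single transition state, with no minimum between them.

Which atoms carry the motion across the saddle point? The mode there has a single imaginary frequency of 517i cm-1, and of the stretching of the four forming and breaking bonds in the imaginary mode, C9-C8 makes up 57%.

Which partner gives electrons? Partner B has given up 0.05 e of charge at the transition state, and partner A has taken up 0.05 e of charge at the transition state. The gap from the HOMO of partner A to the LUMO of partner B at B3LYP-D3(BJ)/def2-SVP, 7.5 eV, is larger than the gap from the HOMO of partner B to the LUMO of partner A at B3LYP-D3(BJ)/def2-SVP, 5.7 eV.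

How high is the barrier? Unless something else is named, an energy here is an electronic energy at ωB97M-V/def2-TZVP on geometries from B3LYP-D3(BJ)/def2-SVP in the gas phase and a barrier is counted from the complex of the two partners. The calculation puts the step at a 35.6 kcal/mol barrier at ωB97M-V/def2-TZVP//B3LYP-D3(BJ)/def2-SVP in the gas phase, in electronic energy, above the complex of the two partners.

What does it cost to bend each partner into shape, measured against the attraction between them? The 25.5 kcal/mol of electronic energy to distort partner A, the 17.0 kcal/mol of electronic energy to distort partner B and the electronic interaction energy of -14.5 kcal/mol between them add up to the barrier of 28.0 kcal/mol in electronic energy above the separated molecules at B3LYP-D3(BJ)/def2-SVP in the gas phase.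

Where does the step end? The path finishes with a -95.7 kcal/mol reaction energy at ωB97M-V/def2-TZVP//B3LYP-D3(BJ)/def2-SVP in the gas phase, in electronic energy, between the minima at the two ends of the path.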